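`C[S@@:4]([CH2:3][C:7](c1ccncc1)=[CH2:1])=[O:9]`

In the reactant, the sulfur S4 carries a methyl group, the oxygen O9 and the methylene carbon C3; C3 is joined to C7, which bears a pyridine ring through the ring carbon opposite the nitrogen and is double-bonded to the terminal methylene carbon C1: `C[S@@:4]([CH2:3][C:7](c1ccncc1)=[CH2:1])=[O:9]>>C[S:4][O:9][CH2:1][C:7](c1ccncc1)=[CH2:3]`. As drawn, from left to right, this step is a [2,3]-sigmatropic rearrangement of an allylic sulfoxide or selenoxide (the Mislow-Evans type). The reactant is a sulfoxide with a stereocentre drawn at S4, and C1 and C3 each bear two hydrogens. The product is a sulfenate ester in which S4 is bonded to the methyl group and to O9, O9 is bonded to C1, and no stereocentre is drawn at S4. The new bond on the product side is C1-O9, between the oxygen and the former alkene terminus. The bond that is gone is C3-S4, between the sulfur and the methylene carbon. S4-O9, drawn double in the reactant, drops to a single bond. C1-C7 drops to a single bond, and C7-C3 rises to a double bond. C3 is the terminal alkene carbon of the product, and C1 is its oxygen-bearing methylene carbon. The reacting atoms C1, C7, C3, S4 and O9 form a ring of five atoms at the transition state. By reaction energy is meant the difference between the reactant and the product, each at its lowest located minimum; the two levels differ in how the energy is computed, not in the structures: the geometries are those of B3LYP-D3(BJ)/def2-SVP; the energies are electronic, in the gas phase. The reaction energy of this step is -10.7 kcal/mol at B3LYP-D3(BJ)/def2-SVP, 2.4 kcal/mol at B3LYP-D3(BJ)/def2-TZVP; that is a shift of +13.1 kcal/mol; so the reaction energy changes sign with the level. In this class, with 139 steps counted, the same change of level shifts the reaction energy by +11.6 kcal/mol in the median, by +6.5 kcal/mol to +13.0 kcal/mol in eight of ten; this step is among those counted and lies over that span. For a further step of this class, add 11.6 kcal/mol to its reaction energy at B3LYP-D3(BJ)/def2-SVP to estimate the one at B3LYP-D3(BJ)/def2-TZVP, with a margin of 5.1 kcal/mol, that span's farthest reach from its median; that margin is on the change of level alone. For this step the rule yields -10.7 kcal/mol plus 11.6 kcal/mol, that is 0.9 kcal/mol, against 2.4 kcal/mol at B3LYP-D3(BJ)/def2-TZVP, 1.5 kcal/mol away, inside the margin; a step beyond the span's end nearer the median can still lie inside the margin, which is the span's longer side.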